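`CN(C(=O)C(C)(C)c1cc(C(F)(F)F)cc(C(F)(F)F)c1)[C@H]1CN(C(=O)[N:4]2[CH2:2][CH2:3][N:5](S(C)(=O)=O)[CH2:1][CH2:6]2)C[C@@H]1c1ccc(F)cc1`

On both sides of this step the carbonyl stays on N4 and the methylsulfonyl group stays on N5, and that is the best place to begin with your question about how this ring moves. Here is the molecule: `CN(C(=O)C(C)(C)c1cc(C(F)(F)F)cc(C(F)(F)F)c1)[C@H]1CN(C(=O)[N:4]2[CH2:2][CH2:3][N:5](S(C)(=O)=O)[CH2:1][CH2:6]2)C[C@@H]1c1ccc(F)cc1`

No bond forms or breaks: this is a piperazine ring passing out of its chair. Follow its atoms around the drawing: C6-C1-N5-C3-C2-N4, and then the bond from N4 back to C6. The two nitrogens face each other across the ring, joined on one side through the C2-C3 edge and on the other through the C6-C1 edge. Those carbons are plain methylene groups and carry no substituent. The origin of both geometries and energies is a neural network potential, OrbMol v2.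

What folds here is the ring itself, as the torsions about its bonds turn together, and the groups on the nitrogens ride along. The carbonyl on N4 leads to the nitrogen of a pyrrolidine ring. One carbon of that ring bears a fluorophenyl group, and its neighbour bears an amide nitrogen with a methyl group. The amide carbonyl continues to a carbon with two methyl groups and an aryl ring carrying two trifluoromethyl groups. All of that hangs from N4, while N5 holds its methylsulfonyl group.

The drawing leaves some questions open. What shape does the ring reach after the chair? How far does it pucker along the way? How does N5 sit at each point, with its bonds to C1, C3 and sulfur? What does the passage cost?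

A chair lies at the start and a twist-boat at the end. The ring's puckering amplitude moves from 0.58 Å through 0.58 Å at the top to 0.73 Å. The sum of the three bond angles at N5 reads 357° at the top, against about 350° in the chair and about 355° in the twist-boat.

Now for the energies.

Gas-phase electronic energy is meant, counted from the starting form, save where noted.

The path crosses a saddle point 7.4 kcal/mol above the start in electronic energy, and the thermal accounting gives a barrier of 8.6 kcal/mol in free energy at 298 K, low modes treated after Grimme.

A single initial conformer underlies the barrier.

The second minimum sits 2.5 kcal/mol above the first in electronic energy. In free energy at 298 K, end minus start is 3.7 kcal/mol.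

The potential imitates ωB97M-V in def2-TZVPD.

From the twist-boat, the ring faces a barrier of 4.9 kcal/mol in electronic energy for the way back.

The step ends before the other chair, which was not calculated.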